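The forecaster had before it only the drawn structures, the list of bonds that change, the level of theory and the medium; no energy, distance or bond order of the calculation was available to it. The reactant `O=C1C=CCC1=O` is a five-membered ring that carries two neighbouring carbonyl groups, one ring double bond and one methylene group. With labels it reads `O=[C:6]1[C:9](=[O:7])[CH2:4][CH:8]=[CH:3]1`. The carbonyl carbon C9 is joined to the methylene carbon C4 on one side and to the other carbonyl carbon C6 on the other side. The products are `[CH2:4]=[CH:8][CH:3]=[C:6]=O` and `[C-:9]#[O+:7]`. C9 therefore leaves with O7, and two ring bonds have to go: C9-C4 breaks and C9-C6 breaks. In the open chain that remains, C4-C8 rises to a double bond, C8-C3 drops to a single bond, and C3-C6 rises to a double bond; in the leaving fragment, O7-C9 rises to a triple bond. The reacting atoms form a ring of five atoms at the transition state.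

The forecaster reasoned that the two breaking bonds differ in character, so that they should not stretch by equal amounts at the saddle point. It reasoned that C9-C4 ends on a methylene carbon next to the ring double bond, and that stretching this bond would gain allylic delocalization. The forecaster thought that the electrons of this bond have the longest way to travel, so it expected this bond to be the more stretched of the two. To the forecaster the bond between the two carbonyl carbons was weak by nature, but it expected the cleavage of that bond only to complete the process and its stretch at the saddle point to be the smaller one. For the barrier the forecaster assumed that loss of the small fragment from such a ring would be costly. It expected the weak bond between the carbonyl carbons, the conjugation of the open-chain product and the stability of the leaving fragment to bring the cost down. The forecaster judged that the transition state would be central, because the ring would be partly opened while neither product would yet be formed.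

The geometry comes before the energy. At the start the calculation gives a C9-C4 distance of 1.53 Å at the reactant end of the path and a C9-C6 distance of 1.56 Å. At the saddle point it gives lengths of 2.53 Å for C9-C4 and 1.85 Å for C9-C6 at the transition state. For what follows, by bond order is meant the Wiberg bond order in the IAO basis, by charge the IAO charge, at B3LYP-D3(BJ)/def2-SVP. The calculation then gives a C9-C4 bond order of 0.15 at the transition state and a C9-C6 bond order of 0.53. Expressed as progress, C9-C4 stands at 85% of its change in bond order, while C9-C6 stands at 40% of its change in bond order. For the pair, on average the two breaking bonds stand at 62% of their change in bond order. The leaving fragment and the chain can be followed in the same way: the calculation gives an O7-C9 bond order of 2.35, a C4-C8 bond order of 1.68 and a C3-C6 bond order of 1.41. As for the course of the path, along the path the bonds change in one stage.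

The energy is the remaining question, and its convention is this: barriers are counted from the minimum at the reactant end of the path; unless something else is named they are given in electronic energy, in the gas phase, at ωB97M-V/def2-TZVP//B3LYP-D3(BJ)/def2-SVP. The calculation gives a 42.6 kcal/mol barrier in electronic energy above the minimum at the reactant end of the path at ωB97M-V/def2-TZVP//B3LYP-D3(BJ)/def2-SVP in the gas phase. For the whole step it gives a reaction energy of 20.0 kcal/mol in electronic energy between the minima at the two ends of the path at ωB97M-V/def2-TZVP//B3LYP-D3(BJ)/def2-SVP in the gas phase.

The guesses can now be taken one by one. On the bond to the methylene carbon, the blind forecast of 2.20 Å for C9-C4 at the transition state came out 0.33 Å too short. On the bond between the carbonyl carbons, the forecast of 1.90 Å for C9-C6 came out 0.05 Å too long, which counts as a hit. On the height of the climb, the blind forecast of 38.0 kcal/mol for the barrier in electronic energy above the minimum at the reactant end of the path at ωB97M-V/def2-TZVP//B3LYP-D3(BJ)/def2-SVP in the gas phase came out 4.6 kcal/mol too low. On the place of the saddle point along the path, the blind forecast that the transition state would be central does not hold: the transition state is late.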